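In `C=C[N:7]=[N+:3]=[N-:6].CC(=O)[C:9]#[CH:1]>>C=C[n:7]1[n:3][n:6][c:9](C(C)=O)[cH:1]1` two bonds have to be made, N7-C1 and N6-C9, and none is drawn as broken. N7, N3 and N6 are the azide chain on the vinyl group; C1 and C9 are the two carbons of the triple bond, and C9 carries the acetyl group. N7-C1 and N6-C9 close a five-membered ring in the product. The step drawn here, read from left to right, is a 1,3-dipolar cycloaddition of an azide to an alkyne.

The saddle point of this step and the minima on both sides were optimised at B3LYP-D3(BJ)/def2-SVP. At the saddle point the reacting atoms form a ring of five atoms. Every other level is a single point on those structures. What has to be known? How high is the barrier at the level of the geometry? How far does that figure differ at each other level, and how far does the reaction energy? Energies are given in electronic energy at B3LYP-D3(BJ)/def2-SVP in the gas phase and a barrier is counted from the separated molecules, unless something else is named.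

The shifts come before the barriers themselves. What happens when only the basis set is exchanged? With B3LYP-D3(BJ)/def2-SVP as the reference, B3LYP-D3(BJ)/def2-TZVP//B3LYP-D3(BJ)/def2-SVP gives a barrier, counted from the separated molecules, that is 3.5 kcal/mol higher, in electronic energy in the gas phase. Next, a level with the basis set of the reference and a different method: with B3LYP-D3(BJ)/def2-SVP as the reference, B3LYP/def2-SVP//B3LYP-D3(BJ)/def2-SVP gives a barrier, counted from the separated molecules, that is 4.9 kcal/mol higher, in electronic energy in the gas phase. That same method with another basis set is the next case: with B3LYP-D3(BJ)/def2-SVP as the reference, B3LYP/6-31G(d)//B3LYP-D3(BJ)/def2-SVP gives a barrier, counted from the separated molecules, that is 4.3 kcal/mol higher, in electronic energy in the gas phase (this shift includes the effect of dropping the dispersion correction). A third method remains, and it comes with two basis sets. In the calculation, with B3LYP-D3(BJ)/def2-SVP as the reference, M06-2X/6-31G(d)//B3LYP-D3(BJ)/def2-SVP gives a barrier, counted from the separated molecules, that is 4.5 kcal/mol higher, in electronic energy in the gas phase. For its other basis set, with B3LYP-D3(BJ)/def2-SVP as the reference, M06-2X/6-311+G(d,p)//B3LYP-D3(BJ)/def2-SVP gives a barrier, counted from the separated molecules, that is 6.1 kcal/mol higher, in electronic energy in the gas phase.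

How high, then, are the barriers? The starting figure is a barrier that comes to 11.6 kcal/mol above the separated molecules, in electronic energy at B3LYP-D3(BJ)/def2-SVP in the gas phase. The calculation then has a barrier that comes to 15.1 kcal/mol above the separated molecules, in electronic energy at B3LYP-D3(BJ)/def2-TZVP//B3LYP-D3(BJ)/def2-SVP in the gas phase. Next stands a barrier that comes to 16.5 kcal/mol above the separated molecules, in electronic energy at B3LYP/def2-SVP//B3LYP-D3(BJ)/def2-SVP in the gas phase. After it comes a barrier that comes to 15.9 kcal/mol above the separated molecules, in electronic energy at B3LYP/6-31G(d)//B3LYP-D3(BJ)/def2-SVP in the gas phase. Then comes a barrier that comes to 16.1 kcal/mol above the separated molecules, in electronic energy at M06-2X/6-31G(d)//B3LYP-D3(BJ)/def2-SVP in the gas phase. The remaining figure is a barrier that comes to 17.7 kcal/mol above the separated molecules, in electronic energy at M06-2X/6-311+G(d,p)//B3LYP-D3(BJ)/def2-SVP in the gas phase.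

What separates the two sides of the step? The reference figure is a reaction energy that comes to -78.2 kcal/mol between the separate, relaxed molecules of the two sides, in electronic energy at B3LYP-D3(BJ)/def2-SVP in the gas phase. Beside it stands a reaction energy that comes to -70.7 kcal/mol between the separate, relaxed molecules of the two sides, in electronic energy at B3LYP-D3(BJ)/def2-TZVP//B3LYP-D3(BJ)/def2-SVP in the gas phase. Next comes a reaction energy that comes to -73.1 kcal/mol between the separate, relaxed molecules of the two sides, in electronic energy at B3LYP/def2-SVP//B3LYP-D3(BJ)/def2-SVP in the gas phase. There is also a reaction energy that comes to -74.7 kcal/mol between the separate, relaxed molecules of the two sides, in electronic energy at B3LYP/6-31G(d)//B3LYP-D3(BJ)/def2-SVP in the gas phase. The calculation further gives a reaction energy that comes to -83.9 kcal/mol between the separate, relaxed molecules of the two sides, in electronic energy at M06-2X/6-31G(d)//B3LYP-D3(BJ)/def2-SVP in the gas phase. The final figure is a reaction energy that comes to -77.8 kcal/mol between the separate, relaxed molecules of the two sides, in electronic energy at M06-2X/6-311+G(d,p)//B3LYP-D3(BJ)/def2-SVP in the gas phase.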